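I start with the drawing: `Cc1cc(cc(C)c1)Sc1c([c:6](ncc1C)[O-:2])N.[CH3:9][Cl:4]>>S(c1c(cn[c:6]([O:2][CH3:9])c1N)C)c1cc(cc(C)c1)C.[Cl-:4]`. On the left, O2 carries the formal negative charge and sits on the ring carbon C6. C6 has the ring nitrogen on one side and the ring carbon with the amino group on the other. The ring carbon beside that one bears sulfur, and sulfur bears a second ring with two methyl groups. C9 is a methyl carbon, and Cl4 is bonded to it. On the right, O2 is bonded to C9, and Cl4 stands alone as chloride. So O2-C9 forms and C9-Cl4 breaks.

In kind, the step is an SN2 attack on an alkyl halide by an aryloxide.

That fixes the bonds. It leaves the energy open. How high is the barrier of this step? Is that one number, or several? I pin down my terms now: barriers count from the separate molecules, in gas-phase electronic energy, where nothing else is named. The energies and structures were produced by the neural network potential OrbMol v2.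

The saddle point of this step has a 5.3 kcal/mol barrier, in electronic energy, above the separate molecules. Does that number stay put when I change the kind of energy? Free energy is the kind I take next, and its low modes need a word. The treatment after Grimme gives each vibration an entropy between that of a harmonic oscillator and that of a free rotor, closer to the rotor the softer the vibration, while zero-point energy and enthalpy stay harmonic. With that treatment, the same saddle point has a 16.6 kcal/mol barrier, in free energy (298 K and 1 atm, low modes treated after Grimme), above the isolated molecules. In free energy, the barrier counted from the separate molecules is 11.3 kcal/mol above its value in electronic energy. The path started from a single initial conformer.

Now the other question. From where do I count? Two partners give me two zeros. One is the separate molecules, which I have used so far. The other is the minimum that the two partners form together. I take the second zero in electronic energy now. The saddle point has a 16.2 kcal/mol barrier, in electronic energy, above the partners' complex. Counting from the partners' complex instead of the separated molecules adds 10.9 kcal/mol to the electronic barrier. I commit to the remaining combination, free energy on the second zero. There the saddle point has a 17.8 kcal/mol barrier, in free energy, above the complex of the two partners. The potential was built to copy ωB97M-V/def2-TZVPD.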